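Take `C=N[CH:6]([OH:8])/[CH:3]=[CH:7]/N>>C=N/[CH:6]=[CH:3]\[CH:7](N)[OH:8]` and start with the bonds that have to be made and broken: C7-O8 forms and C6-O8 breaks. In this step, as in every member of its class, a carbon-oxygen bond forms, a carbon-oxygen bond breaks, a carbon-carbon single bond becomes a double bond and a carbon-carbon double bond becomes a single bond; the members are steps that start from one molecule, all from two public data sets and recomputed here. In the steps of one class the same bonds change and the same ones share an atom; the members have at most 10 non-hydrogen atoms.

What is the reactant? It is an open chain, neutral as drawn. C6 bears a hydrogen, the hydroxyl group of O8, and the nitrogen of an imine whose double bond runs to a terminal methylene carbon. C6 is also joined to C3, and C3 carries a hydrogen and a double bond to C7. You then find a hydrogen and an amino group on C7. Where does O8 travel? It starts on C6 and ends on C7, two carbons linked through C3. In the same step C7-C3 drops to a single bond and C6-C3 rises to a double bond. At the saddle point the reacting atoms O8, C6, C3 and C7 form a ring of four atoms. What is new in the product, an isomer of the reactant? C7 now bears the hydroxyl group, the amino group and a hydrogen, and C6 bears the imine nitrogen and a hydrogen.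

Both barriers are electronic energies in the gas phase, counted from the minimum at the reactant end of the path, on geometries from B3LYP-D3(BJ)/def2-SVP. +1.0 kcal/mol: by so much this step's barrier moves from B3LYP-D3(BJ)/def2-SVP, 60.8 kcal/mol, to ωB97M-V/def2-TZVP, 61.8 kcal/mol. Its class, 302 steps computed alike, has a median of +0.7 kcal/mol for that change, with eight of ten from -1.5 kcal/mol to +4.4 kcal/mol: this step lies inside that span. The class moves by +0.7 kcal/mol in the median, by less than its allowance; on a single step the median may help or not; for a next step computed alike expect the barrier at ωB97M-V/def2-TZVP within 3.7 kcal/mol of its barrier at B3LYP-D3(BJ)/def2-SVP plus the class's median: eight of ten or more of the counted steps lay inside. Left as it stands, this step's 60.8 kcal/mol at B3LYP-D3(BJ)/def2-SVP lies 1.0 kcal/mol from its barrier at ωB97M-V/def2-TZVP; with the median added the sum reads 61.5 kcal/mol and misses by 0.3 kcal/mol: within the allowance. This step is one of the 302 steps counted.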